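`CC(=O)[C:1]1=[C:4](C)[C@@H:5]2CC[C@H:7]1[C:6]2=[O:8]>>CC(=O)[C:1]1=[CH:7]CC[CH:5]=[C:4]1C.[C-:6]#[O+:8]`

`COC(OC)[C:1]1=[C:4](C)[C@H:5]2CC[C@@H:7]1[C:6]2=[O:8]>>COC(OC)[C:1]1=[CH:7]CC[CH:5]=[C:4]1C.[C-:6]#[O+:8]`

The pair shown is made of two reactions of a single class: from left to right as drawn, a cheletropic loss of carbon monoxide from a cyclic ketone to a diene each time.

The acetyl member and the dimethoxymethyl member share one carbon skeleton: a six-membered ring of C1, C4, C5, two methylene carbons and C7, with the ketone carbon C6 bridging C5 and C7. On the left-hand side of each reaction stands this one bridged ketone, with a double bond between C4 and C1. On the right-hand side of each stand two molecules: carbon monoxide, made up of C6 and O8, and a six-membered ring with two double bonds. The same bonds change in both members. C5-C6 and C7-C6 break. C5-C4 rises to a double bond, C1-C7 rises to a double bond, and C4-C1 drops to a single bond. C6-O8 is drawn double in the ketone and triple in carbon monoxide. One group is changed: the acetyl member has an acetyl group on C1, and the dimethoxymethyl member has a dimethoxymethyl group there. On both sides of each reaction this group sits directly on C1, an atom whose bonds change. On the left-hand side, C1 stands two bonds from C6.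

Neither the level nor the medium changes: each number is a reaction energy at B3LYP-D3(BJ)/def2-SVP in the gas phase; the structures of reactants and products were optimised once, at B3LYP-D3(BJ)/def2-SVP, and their harmonic frequencies come from that level too; which member has the lower, that is the more negative, reaction energy is said only for differences above 1.0 kcal/mol; for both members the reaction energy is taken between the separate, relaxed molecules of the two sides, right-hand side less left-hand side; the conditions behind a free energy are an ideal gas at 1 atm for each molecule, and 298.15 K; where one molecule becomes two, vibration is traded for the free motion of a further molecule, and the entropy so gained puts the reaction energy in free energy below the electronic one.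

For the reaction energy in electronic energy the calculation returns 14.6 kcal/mol for the acetyl member and 12.6 kcal/mol for the dimethoxymethyl member; the dimethoxymethyl member's reaction energy is the lower of the two, by 2.0 kcal/mol.

The acetyl member has a reaction energy of -0.1 kcal/mol in free energy, the dimethoxymethyl member one of -1.4 kcal/mol: the dimethoxymethyl member is lower in reaction energy by 1.3 kcal/mol.

Subtracting the acetyl member's reaction energy from the dimethoxymethyl member's gives the energy of a formal exchange: the dimethoxymethyl member's reaction forwards, the acetyl member's backwards.

From electronic energy to free energy, -14.7 kcal/mol is the shift of the acetyl member's reaction energy and -14.0 kcal/mol that of the dimethoxymethyl member's; that takes the difference from -2.0 kcal/mol to -1.3 kcal/mol: a change of 0.7 kcal/mol.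

In this class, where 320 pairs of 264 reactions are counted, one reaction energy shifts by 14.8 kcal/mol and a pair's difference by 0.3 kcal/mol (median sizes); in eight pairs out of ten the difference changes by 0.7 kcal/mol at most; a lower member can be named in electronic energy in 192 pairs: in free energy the same member is lower in 163, the other in none, and the call is too close in 29; this pair is part of that count.

In the case of one more pair from this class, the difference in electronic energy is kept as the estimate in free energy, with 0.7 kcal/mol either way covering eight cases out of ten; of the 192 ranked pairs the ranking survives in 163; single reaction energies are shifted at least twice as much, 14.8 kcal/mol against 0.3 kcal/mol in the median; what is measured is the change of the kind of energy, not the error of the harmonic treatment.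

Carried over unchanged, this pair's difference would be off by 0.7 kcal/mol, within the 0.7 kcal/mol allowed; the ranking is the same both times: the dimethoxymethyl member lies lower in electronic energy and in free energy.

How often such an estimate holds was counted on some computed cases of the class; for further cases it may hold less often.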